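Question: for the ring closure `O[C:1]1=[CH:7][CH:3]=[N:8]C1>>O[C:1]12C[N:8]1[CH:3]=[CH:7]2`, how high is the barrier, how long is the new bond at the saddle point, and where on the path does the saddle point lie?

The forecaster could see the two drawn structures, the list of bonds that change, and the level and medium asked for. It could see no computed energy, length or bond order. The reactant `O[C:1]1=[CH:7][CH:3]=[N:8]C1` is a ring of five atoms. C1 bears the hydroxyl group and is doubly bonded to C7, C7 is singly bonded to C3, and C3 is doubly bonded to N8. A methylene carbon joins N8 back to C1. In the product `O[C:1]12C[N:8]1[CH:3]=[CH:7]2` the bond C1-N8 forms. C1-C7 drops to a single bond, C3-C7 rises to a double bond, and C3-N8 drops to a single bond. The new bond divides the old ring into a ring of three atoms, made of C1, N8 and the methylene carbon, and a ring of four atoms, made of C1, C7, C3 and N8.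

The forecaster reasoned that the step is a closure between the two ends of a conjugated four-atom unit. It reasoned that the methylene bridge already keeps C1 and N8 near each other, so that the motion should be a change of ring shape and no long approach. The forecaster argued that two small rings in the product should make the step costly in energy, and that this cost should set the barrier. It expected the conjugation of the hydroxyl-bearing C1 to be given up on the way, which should push the barrier toward the upper end of its range. The forecaster thought that the hydroxyl group would help the changing C1 only slightly. The forecaster concluded that a closure paying so dearly should have a saddle point like the product, with the new bond past the midpoint of its formation.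

Now the calculation, starting with geometry. At the saddle point the reacting atoms C1 and N8 form a ring of three atoms with the bridging carbon, and the optimised structure has C1-N8 at 1.90 Å at the transition state. On this distance, the forecast of 1.95 Å for C1-N8 came out 0.05 Å too long, which counts as a hit. The path ends with C1-N8 at 1.50 Å at the product end of the path.

For the energy a convention is needed: energies are given in electronic energy at ωB97M-V/def2-TZVP//B3LYP-D3(BJ)/def2-SVP in the gas phase, unless something else is named, and a barrier is counted from the minimum at the reactant end of the path. The other two levels supply a barrier of 70.7 kcal/mol in electronic energy above the minimum at the reactant end of the path at B3LYP-D3(BJ)/def2-SVP in the gas phase and a barrier of 69.3 kcal/mol in electronic energy above the minimum at the reactant end of the path at M06-2X/def2-TZVP//B3LYP-D3(BJ)/def2-SVP in the gas phase. The level asked for yields a barrier of 69.0 kcal/mol in electronic energy above the minimum at the reactant end of the path at ωB97M-V/def2-TZVP//B3LYP-D3(BJ)/def2-SVP in the gas phase. The blind forecast of 47.0 kcal/mol for the barrier in electronic energy above the minimum at the reactant end of the path at ωB97M-V/def2-TZVP//B3LYP-D3(BJ)/def2-SVP in the gas phase came out 22.0 kcal/mol too low. The product end lies at a reaction energy of 55.2 kcal/mol in electronic energy between the minima at the two ends of the path at ωB97M-V/def2-TZVP//B3LYP-D3(BJ)/def2-SVP in the gas phase.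

What remains is the place of the saddle point on the path. Here by bond order is meant the Wiberg bond order in the IAO basis, by charge the IAO charge, at B3LYP-D3(BJ)/def2-SVP. The saddle point shows C1-N8 with a bond order of 0.51 at the transition state, and C1-N8 has made 52% of its change in bond order. The other three bonds appear as C1-C7 with a bond order of 0.99, C3-C7 with a bond order of 1.68 and C3-N8 with a bond order of 1.18. Along the path the bonds change in one stage. As to position, the blind forecast that the transition state would be late does not hold: the transition state is central.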